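`C/[CH:1]=[S+:8]/[O-:9].O=C(c1ccco1)[CH:7]=[CH2:2]`

Let's start with the ring of reacting atoms at the saddle point. It has five members: C1, S8 and O9 from one molecule, C7 and C2 from the other. The calculation describes this transition state as exo, with the ketone's carbonyl group s-cis to the reacting C2-C7 double bond. Now look at the step as drawn: `C/[CH:1]=[S+:8]/[O-:9].O=C(c1ccco1)[CH:7]=[CH2:2]>>C[C@H:1]1[S:8][O:9][C@H:7](C(=O)c2ccco2)[CH2:2]1`.

The step drawn here, read from left to right, is a 1,3-dipolar cycloaddition of a sulfine (a thiocarbonyl oxide) to an alkene.

What can you read off those structures? C1-C2 is a new bond, and O9-C7 is a new bond. C1-S8 drops to a single bond, and C2-C7 drops to a single bond. The methyl group stays on C1, and the furyl ketone group stays on C7.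

Where do the structures come from? The saddle point and the minima on both sides were optimised at B3LYP-D3(BJ)/def2-SVP, and every other level here is a single point on those geometries. That leaves three questions open for you. How high is the barrier at the level of the geometry? What do the other levels give for this same saddle point? And how far does each of them stand from the geometry's own number?

You need one convention before any number: what follows is electronic energy at B3LYP-D3(BJ)/def2-SVP in the gas phase wherever nothing else is named, with each barrier counted from the separated molecules.

So, how high is it? The calculation finds a barrier in electronic energy above the separated molecules at B3LYP-D3(BJ)/def2-SVP in the gas phase that comes to 3.2 kcal/mol. Next comes a barrier in electronic energy above the separated molecules at B3LYP-D3(BJ)/def2-TZVP//B3LYP-D3(BJ)/def2-SVP in the gas phase that comes to 11.2 kcal/mol. And the remaining level? There the step has a barrier in electronic energy above the separated molecules at B3LYP/6-31G(d)//B3LYP-D3(BJ)/def2-SVP in the gas phase that comes to 11.8 kcal/mol.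

Now turn to the whole step, from the two starting molecules to the product. Here you meet a reaction energy of -43.3 kcal/mol in electronic energy between the separate, relaxed molecules of the two sides at B3LYP-D3(BJ)/def2-SVP in the gas phase. Beside it stands a reaction energy of -25.4 kcal/mol in electronic energy between the separate, relaxed molecules of the two sides at B3LYP-D3(BJ)/def2-TZVP//B3LYP-D3(BJ)/def2-SVP in the gas phase. The remaining level yields a reaction energy of -33.9 kcal/mol in electronic energy between the separate, relaxed molecules of the two sides at B3LYP/6-31G(d)//B3LYP-D3(BJ)/def2-SVP in the gas phase.

Back to the saddle point, then, for the third question, with the levels in the same order as before. What separates each level from the geometry's own? In electronic energy in the gas phase, the change from B3LYP-D3(BJ)/def2-SVP to B3LYP-D3(BJ)/def2-TZVP//B3LYP-D3(BJ)/def2-SVP raises the barrier, counted from the separated molecules, by 8.1 kcal/mol. And for the last level, in electronic energy in the gas phase, the change from B3LYP-D3(BJ)/def2-SVP to B3LYP/6-31G(d)//B3LYP-D3(BJ)/def2-SVP raises the barrier, counted from the separated molecules, by 8.7 kcal/mol.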